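In `COC(=O)[C:1]1=[C:5](OC)[C@@H:4]2CC[C@H:6]1[C:2]2=[O:7]>>COC(=O)[C:1]1=[CH:6]CC[CH:4]=[C:5]1OC.[C-:2]#[O+:7]` the bonds to be broken are C4-C2 and C6-C2, and no new bond has to be made between atoms that were apart. The reactant is a methyl ester built on a six-membered carbon ring, with a carbonyl group spanning two atoms of that ring. The carbonyl carbon is C2, double-bonded to O7 and single-bonded to C4 and C6, and it carries no other substituent. C4 and C6 each hold one hydrogen and are linked to each other through a chain of two methylene groups. C4 is attached to C5 and C6 to C1, and C5 and C1 are the two carbons of the ring's double bond. C5 bears a methoxy group, and C1 bears the methoxycarbonyl group. C2 and O7 leave as carbon monoxide, joined by a triple bond, with a formal negative charge on carbon and a formal positive charge on oxygen. In the ring left behind, C4-C5 rises to a double bond, C1-C6 rises to a double bond, and C5-C1 drops to a single bond. C4 and C6 each end up as a ring carbon bearing one hydrogen and a double bond.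

53 reactions that we have computed ourselves make up a card (a summary in numbers, counted over reactions of one class) of this reaction's class: each is, as drawn, a cheletropic loss of carbon monoxide from a cyclic ketone to a diene; all of them start from a norborn-2-en-7-one with hydrogen or a methoxy, methoxycarbonyl, methyl, phenyl or trifluoromethyl group on a double-bond carbon of the ring; their size: 14 to 20 non-hydrogen atoms in all. From member to member of the card the group on the other double-bond carbon changes. Energies are electronic energies at ωB97M-V/def2-TZVP//B3LYP-D3(BJ)/def2-SVP in the gas phase; a barrier counts from the minimum at the reactant end of the path. Eight of ten barriers of the card lie between 36.0 kcal/mol and 39.9 kcal/mol; the median is 37.9 kcal/mol. With each member left out in turn, the median of the others misses its barrier by 1.2 kcal/mol on the mean and comes within two kcal/mol for 81% of them. Left out in its turn, this reaction is given 37.9 kcal/mol. This reaction's calculated barrier is 38.7 kcal/mol. Among the card's barriers this one lies inside the span that holds eight of ten. 0.8 kcal/mol too low: so the estimate came out, a miss smaller than the card's mean error of 1.2 kcal/mol. The card tells the two breaking bonds by their length: in each of its reactions the shorter one and the longer one; at the saddle point, for the shorter breaking bond (C6-C2 here) the card's middle eight tenths run from 2.03 Å to 2.10 Å, the card's estimate is 2.07 Å, the calculated length 2.00 Å; for the longer breaking bond (C4-C2 here) the card's middle eight tenths run from 2.11 Å to 2.23 Å, the card's estimate is 2.14 Å, the calculated length 2.26 Å.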